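In the reaction `COC[C@H:1]([C:2]#[CH:7])[O:4][S:9]C>>COC[CH:1]=[C:2]=[CH:7][S@:9](C)=[O:4]`, the carbon C1 carries a methoxymethyl group, a hydrogen, the alkyne carbon C2 and the oxygen O4. O4 is bonded onward to S9, and S9 bears a methyl group. At the other end of the triple bond stands C7 with its hydrogen, so S9 and C7 are separated by the chain through O4, C1 and C2. C7-S9 forms and C1-O4 breaks. As drawn, C2-C1 rises to a double bond, C2-C7 drops to a double bond, and O4-S9 rises to a double bond. The atoms C1, C2, C7, S9 and O4 make up the ring of five reacting atoms at the transition state. As drawn, from left to right, this step is a [2,3]-sigmatropic rearrangement of a propargylic sulfenate to an allenyl sulfoxide.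

How high does this saddle point stand? Which number does each kind of energy attach to it, and from which point does the count begin? Unless the sentence names something else, read every energy as electronic energy at ωB97M-V/def2-TZVP on geometries from B3LYP-D3(BJ)/def2-SVP in the gas phase and every barrier as measured from the reactant at its lowest located minimum. On that convention the calculation places the step at a 20.0 kcal/mol barrier above the reactant at its lowest located minimum, in electronic energy at ωB97M-V/def2-TZVP//B3LYP-D3(BJ)/def2-SVP in the gas phase.

The same saddle point can now be followed through the kinds of energy. Zero-point energy is the next term, and with it the step has a 19.2 kcal/mol barrier above the reactant at its lowest located minimum, in electronic energy with zero-point energy at ωB97M-V/def2-TZVP//B3LYP-D3(BJ)/def2-SVP in the gas phase. Enthalpy comes next, with an 18.6 kcal/mol barrier above the reactant at its lowest located minimum, in enthalpy at ωB97M-V/def2-TZVP//B3LYP-D3(BJ)/def2-SVP in the gas phase. Going from electronic energy to enthalpy at B3LYP-D3(BJ)/def2-SVP in the gas phase lowers the barrier, counted from the reactant at its lowest located minimum, by 1.4 kcal/mol. The free energy then appears as a 20.9 kcal/mol barrier above the reactant at its lowest located minimum, in free energy (harmonic, 1 atm) at ωB97M-V/def2-TZVP//B3LYP-D3(BJ)/def2-SVP in the gas phase. A separate treatment of the low modes gives a 20.1 kcal/mol barrier above the reactant at its lowest located minimum, in free energy (low modes after Grimme, 1 atm) at ωB97M-V/def2-TZVP//B3LYP-D3(BJ)/def2-SVP in the gas phase.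

A standard state names the reference pressure or concentration to which a free energy refers, and for a dissolved species it is a fixed concentration. With that reference the step has a 20.9 kcal/mol barrier above the reactant at its lowest located minimum, in free energy (harmonic, 1 M) at ωB97M-V/def2-TZVP//B3LYP-D3(BJ)/def2-SVP in the gas phase. The low-mode treatment on the same reference gives a 20.1 kcal/mol barrier above the reactant at its lowest located minimum, in free energy (low modes after Grimme, 1 M) at ωB97M-V/def2-TZVP//B3LYP-D3(BJ)/def2-SVP in the gas phase.

From where is the barrier counted? Every value so far starts from the reactant at its lowest located minimum. The minimum at the reactant end of the path is a starting point of its own. Counted from there, the step has a 17.4 kcal/mol barrier above the minimum at the reactant end of the path, in electronic energy at ωB97M-V/def2-TZVP//B3LYP-D3(BJ)/def2-SVP in the gas phase.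

Where does the step lead? The step shows a reaction energy that comes to 5.2 kcal/mol between the minima at the two ends of the path, in electronic energy at B3LYP-D3(BJ)/def2-SVP in the gas phase. The step has a reaction energy that comes to -4.6 kcal/mol between the minima at the two ends of the path, in electronic energy at ωB97M-V/def2-TZVP//B3LYP-D3(BJ)/def2-SVP in the gas phase.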